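Look at the two reactions as drawn before you think of any energy. The diene of the methyl member is `C/[CH:8]=[CH:3]/[CH:7]=[CH2:4]`, that of the trifluoromethyl member is `FC(F)(F)/[CH:8]=[CH:3]/[CH:7]=[CH2:4]`, and both meet the same alkene, `C[C:5]([N+](=O)[O-])=[CH2:9]`. Which bonds must form? C4-C9 forms and C8-C5 forms, and a six-membered ring closes. Where does the varied group sit? It sits on C8, an atom that receives one of the new bonds. Its partner C5 carries a methyl group and the nitro group. C4 and C9 are plain methylene ends.

What would you say from the structures alone? The forecaster reasoned that the nitro group makes the alkene the accepting partner. The barrier should then depend on how readily the diene gives up electron density. It reasoned that a methyl group on C8 helps that donation, while a trifluoromethyl group would pull density out of the diene. The forecaster thought that the size of the trifluoromethyl group beside the groups on C5 would add a further penalty. It expected the methyl diene to react over the lower barrier.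

A word on conventions: unless something else is named, an energy here is an electronic energy at ωB97M-V/def2-TZVP on geometries from B3LYP-D3(BJ)/def2-SVP in the gas phase, and a barrier is counted from the separated molecules. On the order of the two members, the blind forecast that the methyl member would have the lower barrier holds: the barrier in electronic energy above the separated molecules at ωB97M-V/def2-TZVP//B3LYP-D3(BJ)/def2-SVP in the gas phase for the methyl member, 15.3 kcal/mol, is lower than that for the trifluoromethyl member, 19.1 kcal/mol. As for the size of the difference, the blind forecast of 4.0 kcal/mol for the gap by which the methyl member would lie below the other, both barriers taken in electronic energy above the separated molecules at ωB97M-V/def2-TZVP//B3LYP-D3(BJ)/def2-SVP in the gas phase, came out 0.2 kcal/mol too large, which counts as a hit. Set side by side, the barrier in electronic energy above the separated molecules at ωB97M-V/def2-TZVP//B3LYP-D3(BJ)/def2-SVP in the gas phase of the trifluoromethyl member lies 3.8 kcal/mol above that of the methyl member.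

Now turn to the transition states, each a ring of six reacting atoms, exo in both members. You need to know what the quantities mean: the bond orders are of Wiberg's kind, in the IAO basis and the charges are IAO charges, at B3LYP-D3(BJ)/def2-SVP. How far along the path do they lie? In the calculation, the transition state is early in both members. Take the bonds next. At the transition state of the methyl member, C4-C9 is further along than C8-C5. At the transition state of the trifluoromethyl member, C4-C9 is further along than C8-C5. Across the pair, the two members are about the same in the share of its change in bond order that C4-C9 has made, the share of its change in bond order that C8-C5 has made, the charge on C4, the charge on C9 and the charge on C5, all at the transition state. What about the atom that carries the varied group? There the charge on C8 at the transition state of the methyl member, -0.07 e, is more positive than that at the transition state of the trifluoromethyl member, -0.19 e. Where does the step end? The optimised products show that the reaction energy in electronic energy between the separate, relaxed molecules of the two sides at ωB97M-V/def2-TZVP//B3LYP-D3(BJ)/def2-SVP in the gas phase for the methyl member, -47.5 kcal/mol, and that for the trifluoromethyl member, -47.5 kcal/mol, are about the same. And at the level of the geometries themselves, the barrier in electronic energy above the separated molecules at B3LYP-D3(BJ)/def2-SVP in the gas phase for the trifluoromethyl member, 10.7 kcal/mol, is higher than that for the methyl member, 6.9 kcal/mol.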